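`F[C:13]1=[CH:9][CH2:7][CH2:1][CH:10]=[CH:4]1` is a six-membered ring with two carbon-carbon double bonds and one fluorine substituent. The fluorine stands on C13, which is double-bonded to C9 and joined to C4, and C4 in turn is double-bonded to C10. C9 is bonded to C7, a methylene carbon that carries H7. C10 is bonded to C1, a methylene carbon that carries H1, and C7 and C1 are neighbours. In the partner `N#C/[CH:2]=[CH:3]\C#N`, C2 and C3 share the double bond, and each of the two carbons bears one cyano group. The step as drawn is `F[C:13]1=[CH:9][CH2:7][CH2:1][CH:10]=[CH:4]1.N#C/[CH:2]=[CH:3]\C#N>>F[c:13]1[cH:9][cH:7][cH:1][cH:10][cH:4]1.N#C[CH2:2][CH2:3]C#N`. As drawn, from left to right, this step is a transfer of two hydrogens from a dihydroarene to an alkene, drawn as one step. H7 moves from C7 to C2, and H1 moves from C1 to C3. Thus H7-C7 and C1-H1 break, H7-C2 and H1-C3 form, and C2-C3 drops to a single bond.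

How high is the saddle point on this path, and what number does its height take in each kind of energy? Throughout, the level is ωB97M-V/def2-TZVP//B3LYP-D3(BJ)/def2-SVP in the gas phase and the energies are given in electronic energy, unless something else is named; a barrier is counted from the separated molecules. The bare electronic energy places before the molecules a 31.3 kcal/mol barrier in electronic energy above the separated molecules at ωB97M-V/def2-TZVP//B3LYP-D3(BJ)/def2-SVP in the gas phase. Zero-point energy comes next, with a 28.1 kcal/mol barrier in electronic energy with zero-point energy above the separated molecules at ωB97M-V/def2-TZVP//B3LYP-D3(BJ)/def2-SVP in the gas phase. Enthalpy brings a 27.7 kcal/mol barrier in enthalpy above the separated molecules at ωB97M-V/def2-TZVP//B3LYP-D3(BJ)/def2-SVP in the gas phase. The free energy of activation is the enthalpy of activation minus the temperature times the entropy of activation, taken between the saddle point and the separated molecules in their standard state. The harmonic treatment of the vibrations yields a 40.0 kcal/mol barrier in free energy (harmonic, 1 atm) above the separated molecules at ωB97M-V/def2-TZVP//B3LYP-D3(BJ)/def2-SVP in the gas phase. Treating the low modes separately yields a 41.0 kcal/mol barrier in free energy (low modes after Grimme, 1 atm) above the separated molecules at ωB97M-V/def2-TZVP//B3LYP-D3(BJ)/def2-SVP in the gas phase. How large is that step away from electronic energy? Going from electronic energy to free energy (low modes after Grimme, 1 atm) at B3LYP-D3(BJ)/def2-SVP in the gas phase raises the barrier, counted from the separated molecules, by 9.7 kcal/mol. The standard state remains as a choice. With the harmonic vibrations, the other standard state yields a 38.1 kcal/mol barrier in free energy (harmonic, 1 M) above the separated molecules at ωB97M-V/def2-TZVP//B3LYP-D3(BJ)/def2-SVP in the gas phase. With the low modes after Grimme, the same choice yields a 39.1 kcal/mol barrier in free energy (low modes after Grimme, 1 M) above the separated molecules at ωB97M-V/def2-TZVP//B3LYP-D3(BJ)/def2-SVP in the gas phase.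

Where does the step lead? The step has a reaction energy of -38.9 kcal/mol in electronic energy between the minima at the two ends of the path at ωB97M-V/def2-TZVP//B3LYP-D3(BJ)/def2-SVP in the gas phase. The path has a reaction energy of -37.3 kcal/mol in electronic energy between the minima at the two ends of the path at B3LYP-D3(BJ)/def2-SVP in the gas phase.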